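`CCC(=O)[C:3](=[CH2:9])[CH2:4][N+:7](C)(C)[O-:1]>>CCC(=O)[C:3]([CH2:9][O:1][N:7](C)C)=[CH2:4]`

`C[N+:7](C)([CH2:4][C:3](OC(F)(F)F)=[CH2:9])[O-:1]>>C[N:7](C)[O:1][CH2:9][C:3](OC(F)(F)F)=[CH2:4]`

Read from left to right, both reactions drawn here are of one class: each is a [2,3]-Meisenheimer rearrangement of an allylic amine oxide.

The propanoyl member and the trifluoromethoxy member share the same reacting atoms. Each reactant contains a three-carbon allyl chain of C4, C3 and C9, in which C9 is a terminal methylene double-bonded to C3 and C4 is a methylene attached to N7. N7 carries two methyl groups and the oxygen O1, with the formal positive charge on N7 and the formal negative charge on O1. In each reaction, C9-O1 forms and C4-N7 breaks. C3-C4 rises to a double bond, and C9-C3 drops to a single bond. The one group that differs stands on C3: a propanoyl group attached through its carbonyl carbon in the propanoyl member, and a trifluoromethoxy group attached through its oxygen in the trifluoromethoxy member. C3 lies between C4 and C9, directly next to the two carbons at which a bond forms or breaks, and no bond to C3 forms or breaks as drawn. Each product is neutral: O1 links N7 to C9, N7 keeps its two methyl groups, and C4 is now the terminal methylene on C3, which still carries the varied group.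

The geometries come from B3LYP-D3(BJ)/def2-SVP for both levels; either member's barrier starts from the reactant at its lowest located minimum; the numbers compared are electronic energies in the gas phase; no lower barrier is named where the two lie within 1.0 kcal/mol.

The propanoyl member's barrier stands at 10.0 kcal/mol and the trifluoromethoxy member's at 10.9 kcal/mol at B3LYP-D3(BJ)/def2-SVP; the gap, 0.9 kcal/mol, is too close to call.

At ωB97M-V/def2-TZVP one finds a barrier of 17.3 kcal/mol for the propanoyl member and of 20.9 kcal/mol for the trifluoromethoxy member: the two lie 3.6 kcal/mol apart, and the propanoyl member has the lower barrier.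

The change from B3LYP-D3(BJ)/def2-SVP to ωB97M-V/def2-TZVP moves the propanoyl member's barrier by +7.3 kcal/mol and the trifluoromethoxy member's by +10.0 kcal/mol; the trifluoromethoxy member's barrier less the propanoyl member's makes a gap of +0.9 kcal/mol before the change and of +3.6 kcal/mol after, a move of 2.7 kcal/mol.

Across 196 counted pairs of 103 reactions in this class, the sizes of the moves have these medians: 10.5 kcal/mol for a barrier, 1.1 kcal/mol for a gap; for eight of ten gaps the move is 2.6 kcal/mol or less; the order that is called at B3LYP-D3(BJ)/def2-SVP, in 110 pairs, stands at ωB97M-V/def2-TZVP in 96, is turned round in none and is too close to call in 14; this pair is among those counted.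

With a further pair of the class in view, the gap at ωB97M-V/def2-TZVP is estimated as the gap at B3LYP-D3(BJ)/def2-SVP, plus or minus 2.6 kcal/mol in eight cases of ten; a single barrier is another matter: its median move, 10.5 kcal/mol, is at least twice the gap's, 1.1 kcal/mol; none of these numbers says how accurate either level is.

Worked on this pair: a move of 2.7 kcal/mol, beyond the allowance of 2.6 kcal/mol; and an order that cannot be called at B3LYP-D3(BJ)/def2-SVP is called at ωB97M-V/def2-TZVP: the lower barrier is the propanoyl member's.

How often such an estimate holds was counted on some computed cases of the class; for further cases it may hold less often.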